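What has to happen to the bonds in `N#C[CH2:1][CH2:9][CH2:7][CH3:6]>>[CH2:6]=[CH2:7].N#C[CH:1]=[CH2:9].[H][H]`, and what margin belongs on the barrier of a further step of this sort?

H6-H1 has to be made, and C6-H6, C7-C9 and C1-H1 have to be broken. The bonds that change in this step: a hydrogen-hydrogen bond forms, a carbon-carbon bond breaks, two carbon-hydrogen bonds break and two carbon-carbon single bonds become double bonds; the members of its class, steps that start from one molecule, drawn from two public data sets and recomputed here, share this pattern. The class takes in which changing bonds share an atom and leaves out all else in a structure; in size the members go up to 8 non-hydrogen atoms.

The reactant is pentanenitrile, one open chain of four carbons, C1, C9, C7 and C6, with the cyano group at its C1 end. C1 is a methylene carbon that bears the cyano group, H1 and one further hydrogen. C9 and C7 are methylene carbons with two hydrogens each. C6 is the methyl end, and H6 is one of its three hydrogens. H1 and H6 stand on the two ends of that chain, and C7-C9 is its middle bond. At the saddle point the reacting atoms form a ring of six atoms: C1, C9, C7, C6, H6 and H1. Three molecules stand on the product side. New are H6-H1, which is dihydrogen, and two double bonds: C6-C7 rises to a double bond in ethene, whose carbons each bear two hydrogens, and C9-C1 rises to a double bond in acrylonitrile, where C1 now bears the cyano group and one hydrogen, and C9 two hydrogens.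

One level throughout, B3LYP-D3(BJ)/def2-SVP, gas phase, geometries and harmonic frequencies included; in this class one molecule passes through the saddle point; each barrier is taken from the minimum at the reactant end of the path. A barrier with zero-point energy is the electronic barrier plus the change in the energy that vibrations retain at absolute zero. A correction of -7.9 kcal/mol leads from this step's barrier of 93.0 kcal/mol in electronic energy to 85.1 kcal/mol with zero-point energy. 32 steps of the class are counted: their median correction is -7.0 kcal/mol, and four of five run from -7.8 kcal/mol to -5.8 kcal/mol; this step's correction lies under that range. The rule to carry over: electronic barrier less 7.0 kcal/mol gives the barrier with zero-point energy, within 1.2 kcal/mol for at least four in five counted steps. The rule's answer for this step is 86.0 kcal/mol, the calculated barrier 85.1 kcal/mol; they part by 0.9 kcal/mol: inside the margin; the margin is the greater distance from the median to an end of the range, so a step past the end nearer the median may still fall inside it. B3LYP-D3(BJ)/def2-SVP puts this step's electronic barrier too low: on the same geometries ωB97M-V/def2-TZVP gives 100.7 kcal/mol.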